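`C[BH-:9](C)[N+:2](c1ccc(F)cc1)=[CH2:5]`

Bonds to make and break, H9-C5 and B9-H9 by label, are what you look for in this drawing: `C[BH-:9](C)[N+:2](c1ccc(F)cc1)=[CH2:5]>>C[B:9](C)[N:2](c1ccc(F)cc1)[CH3:5]`. As drawn, from left to right, this step is a hydride shift from boron to carbon in the Lewis adduct of a borane and an imine. The step starts from the Lewis adduct of the borane and the imine, and the B-N bond stays; the saddle point and the path are computed here for that adduct alone, in the gas phase. What does the reactant hold? B9 carries two methyl groups, H9 and N2, four bonds in all, and the drawing gives it a formal negative charge. N2 carries the formal positive charge and has three partners: B9, a phenyl ring with fluorine para to N2, and C5 through a double bond. And C5? It is a methylene end, with two hydrogens and N2 as its only other partner. Now read the change by label. B9-H9 breaks, H9 passes to C5, and H9-C5 forms. C5-N2 drops to a single bond. What do you have on the right? C5 is now a methyl group on N2, with three hydrogens. B9 has three bonds, to its two methyl groups and N2, and carries no formal charge. N2 has no formal charge either, and it holds three single bonds. Barriers are heights above the reactant at its lowest located minimum; a solvent model enters by single points alone, on the geometries optimised in the gas phase; all barriers rest on electronic energies from B3LYP-D3(BJ)/def2-SVP. In the gas phase this step's barrier is 25.2 kcal/mol; in a conductor-like polarizable continuum model of acetonitrile it is 27.2 kcal/mol: the change of medium shifts the barrier by +2.0 kcal/mol. Looking at all 108 counted steps of this class, the barrier shifts by a median of +2.7 kcal/mol, in eight of ten steps by +1.9 kcal/mol to +3.3 kcal/mol; this step, itself counted, lies within that span. If a further step of this class is in question, the class's rule gives that step's barrier in the conductor-like model of acetonitrile as the one in the gas phase plus 2.7 kcal/mol, the margin being 0.8 kcal/mol (so far does the span reach from its median); what the margin covers is the shift's spread among the counted steps, not a model's error. With this step's own numbers the rule reads 25.2 kcal/mol plus 2.7 kcal/mol, or 27.9 kcal/mol, while the conductor-like model of acetonitrile gives 27.2 kcal/mol, so that 0.7 kcal/mol lies between the two, inside the margin; without the 2.7 kcal/mol of the rule the gap is 2.0 kcal/mol.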